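How do I read this step, and what can I say about its reaction energy?

Start with the drawing, and with the groups that sit at the reacting atoms: `C[c:10]1[n:3][cH:7][cH:4][n:11][n:8]1.C/[CH:6]=[CH:2]/C=O>>C[C@@:10]12[N:3]=[CH:7][C@@H:4]([N:11]=[N:8]1)[C@H:2](C=O)[C@H:6]2C`.

The step drawn here, read from left to right, is a Diels-Alder reaction of an azine with an alkene or allene.

On the left stand two molecules. The first is a triazine, a six-membered ring with three nitrogen atoms. Its reacting carbons are C10 and C4, which stand opposite each other in the ring; C10 carries a methyl group and C4 carries a hydrogen. The second molecule is crotonaldehyde, drawn trans about its double bond C6-C2. C6 carries a methyl group and C2 carries the aldehyde group.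

On the right stands one molecule, and it is bicyclic. Two bonds are new: C10-C6 forms, linking the two methyl-bearing carbons, and C4-C2 forms, linking the ring carbon with its hydrogen to the carbon bearing the aldehyde group. No bond breaks outright. What is gone is double-bond character: C6-C2 drops to a single bond, and C10-N3, C10-N8, N11-C4 and C7-C4 each drop to a single bond. Within the old ring, N3-C7 rises to a double bond, and N8-N11 rises to a double bond. C10 and C4 are now bridgeheads, and C10, C4, C2 and C6 are each drawn with a defined configuration.

Each reaction energy is the difference between the separate, relaxed molecules of the two sides: what the product side has, less what the reactant side has; throughout this class two molecules become one; a single level serves throughout, B3LYP-D3(BJ)/def2-SVP in the gas phase, for geometries and harmonic frequencies too; 298.15 K, every species an ideal gas at 1 atm.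

In electronic energy the reaction energy is -8.4 kcal/mol, in free energy 10.2 kcal/mol: this step's correction comes to +18.6 kcal/mol.

+15.9 kcal/mol is the entropy term by itself: two freely moving molecules have become one, which trades translation and rotation for vibration; zero-point energy and thermal enthalpy make up the other +2.7 kcal/mol of the correction.

Over 22,021 computed steps of every class in which two molecules become one (up to 28 non-hydrogen atoms), the middle one of the corrections is +18.1 kcal/mol; four in five stay between +16.1 kcal/mol and +19.7 kcal/mol; so a step of no known class is estimated by its electronic reaction energy plus 18.1 kcal/mol, with 2.0 kcal/mol as the margin. The margin is too narrow for some kinds of joining, though, whose correction is only about 15 kcal/mol.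

Set apart as this class, 586 counted steps show a median correction of +18.7 kcal/mol, with +17.4 kcal/mol to +20.2 kcal/mol for four in five; this step's own correction lies inside that range.

To estimate the reaction energy in free energy of a further step of this class, add 18.7 kcal/mol to its electronic reaction energy and allow 1.5 kcal/mol, that range's farthest reach from its median; the margins told here describe the correction's spread, not the reaction energy's accuracy.

On this step, by the count of molecules alone, -8.4 kcal/mol plus 18.1 kcal/mol gives 9.7 kcal/mol, 0.5 kcal/mol from the computed 10.2 kcal/mol: inside the count's margin of 2.0 kcal/mol.

Worked with the class's median, -8.4 kcal/mol plus 18.7 kcal/mol comes to 10.3 kcal/mol, 0.1 kcal/mol from the computed 10.2 kcal/mol, inside the class's margin of 1.5 kcal/mol; the nearer estimate is the class's.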